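Start by pinning down, on this drawing, which bond forms and which one breaks. `[Pd+:1](<-[OH:2][B-:3](O)(O)[c:6]1sccc1)(<-[P:4](c1ccccc1)(c1ccccc1)c1ccccc1)[c:5]1c(nc(N)c(n1)C(N=C(N)N)=O)N(C1CCCCC1)C>>[Pd:1](<-[P:4](c1ccccc1)(c1ccccc1)c1ccccc1)([c:6]1sccc1)(<-[OH:2][B:3](O)O)[c:5]1nc(c(N)nc1N(C)C1CCCCC1)C(N=C(N)N)=O` Pd1-C6 forms and C6-B3 breaks. The step is an aryl transfer from boron to palladium (a transmetalation). Pd1 carries the pyrazine ring through C5, the phosphorus P4 and the hydroxyl oxygen O2. P4 belongs to triphenylphosphine. B3 carries O2, two further hydroxyl groups and the thienyl ring through C6. The pyrazine also bears an acylguanidine and an amino group with methyl and cyclohexyl on its nitrogen. OrbMol v2 (a neural network potential) gave the energies and structures. One detail of the start needs care. C6 already touches Pd1 at the start, though the drawing shows no bond between the two. This is one step of the cycle, from a complex taken as already formed.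

The forecaster read the start as a palladium cation paired with an anionic boronate, already pre-organised through O2 and the contact from C6. The thienyl ring looked electron-rich and its bond to B3 looked weakened by the negative charge on boron, which made C6 a strong nucleophile toward a metal kept electrophilic by the electron-poor pyrazine. The site opposite P4 seemed open, the phosphine being only a middling donor, and the amino group with its cyclohexyl ring seemed mainly to add steric pressure near the metal. Little reorganisation looked necessary, with B3 sliding off C6 and relaxing toward a neutral boric acid while O2 stayed opposite C5, and on that basis the forecaster called for a low barrier through a cyclic saddle point spanning Pd1, C6, B3 and O2. That saddle was judged early to central, with the forming bond still stretched beyond its final value and the breaking bond only partly gone. The step looked clearly downhill, as charge separation disappears in the gas phase and a strong metal-carbon bond replaces a weak boronate bond, though the forecaster held back some of that gain for the weak hold of neutral boric acid through O2, opposite the strong aryl donor at C5.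

Now for the calculation. The zero is the starting form, in gas-phase electronic energy. This step has a barrier of 8.3 kcal/mol. The path began from a single starting conformer. The guess of 10.0 kcal/mol for the barrier was 1.7 kcal/mol too high. Counted from the start, the final form is 7.7 kcal/mol lower, leaving 16.0 kcal/mol for the reverse step. For end minus start the forecast stood at -18.0 kcal/mol, 10.3 kcal/mol too low. The potential was trained to match ωB97M-V/def2-TZVPD.

Next comes the geometry around the metal. Around Pd1, C6 faces P4 and O2 faces C5 at the top of the barrier. The angle C5-Pd1-O2 is 172° in the starting form, 169° at the top of the barrier and 178° in the final form. In the starting form the angle C6-Pd1-O2 is 66°, at the top of the barrier 77°, in the final form 93°. The other contacts to check are O2 and P4. Pd1-O2 is 2.17 Å in the starting form and 2.17 Å at the top of the barrier. Pd1-P4 is 2.25 Å in the starting form, 2.31 Å at the top of the barrier and 2.35 Å in the final form. Last, the pair of bonds this whole step is about. At the top of the barrier Pd1-C6 comes to 2.12 Å; it is 2.33 Å in the starting form and 2.05 Å in the final form. The guess for the forming bond at the transition state, 2.25 Å, ended up 0.13 Å too long. C6-B3 is 1.66 Å in the starting form and 2.02 Å at the top of the barrier. The guess of 1.85 Å for the breaking bond at the saddle point turned out 0.17 Å too short.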